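Take `[C:4]([N:5]1[CH2:2][C@](S(=O)(c2ccc(cc2)F)=O)(c2ccc(cc2)C(F)(C(F)(F)F)C(F)(F)F)C[CH2:3]1)(C1(CCS(=O)(=O)CC1)F)=[O:1]`, molecule A, and begin at the sulfone, whose sulfur closes a saturated ring of carbons. The ring carbon opposite the sulfur carries a fluorine and the carbonyl carbon C4, which holds O1 and is bonded to N5. N5 sits in a pyrrolidine ring between C2 and C3. The ring carbon bonded to C2 bears a fluorophenyl sulfonyl group and a benzene ring with a para perfluoroisopropyl group, while C3 leads to a plain methylene.

Now take `N(c1cc[c:8]([C:10]([N:7]2[CH2:6][C@@H](CC[CH2:9]2)C)=[O:12])[cH:11]c1)c1ccc(Cl)cc1`, molecule B, and begin at the chlorophenyl ring. An amine nitrogen joins it to a second benzene ring, and the para carbon of that ring, C8, is bonded to the carbonyl carbon C10. C10 holds O12 and is bonded to N7, which sits in a piperidine ring between C9 and C6. The ring carbon bonded to C6 bears a methyl group.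

In each the step is a rotation about the carbon-nitrogen bond in a tertiary amide. Each nitrogen has ring methylene carbons as its neighbours, and the carbonyl oxygen can lie on the side of either one. Behind both geometries and energies stands the neural network potential OrbMol v2. The axes differ at both ends: C4 bears a saturated fluorinated carbon, whereas C10 bears an aromatic ring, and N5 belongs to a pyrrolidine, whereas N7 belongs to a piperidine. The scale is gas-phase electronic energy, from the first minimum. The first path crosses a 19.0 kcal/mol barrier for molecule A. One starting conformer of each molecule was followed. The step of molecule A ends 1.9 kcal/mol above its start. The side of O1 of molecule A is held by C2 in the starting form and by C3 in the final form. At the top of the barrier C4-N5 of molecule A comes to 1.43 Å; it is 1.35 Å in the starting form and 1.35 Å in the final form. The potential stands in for ωB97M-V with def2-TZVPD.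

The second path passes through a saddle point 12.9 kcal/mol above the start for molecule B. The end of molecule B lies at 0.1 kcal/mol against the start, which counts as level. C9 and C6 of molecule B trade places: C9 is on the side of O12 in the starting form, C6 in the final form. The torsion O12-C10-N7-C9 of molecule B is about 0° in the starting form, 64° at the top of the barrier and about 150° in the final form. The torsion angle O12-C10-N7-C6 of molecule B goes from about -150° in the starting form to -64° at the top of the barrier and to about 0° in the final form. At the top of the barrier both groups on N7 of molecule B lean toward O12, one on each face of the carbonyl plane. C10-N7 of molecule B is 1.37 Å in the starting form, 1.44 Å at the top of the barrier and 1.37 Å in the final form. The total of the bond angles around N7 of molecule B moves from 353° through about 340° at the top of the barrier to 353°. The group joined through C10-C8 of molecule B turns as well. In the starting form the departure from flat about C10-C8 of molecule B is about 40°, at the top of the barrier about 0°, in the final form about 45°. In the starting form C10-C8 of molecule B is 1.50 Å, at the top of the barrier 1.48 Å, in the final form 1.50 Å. A single way over the top was computed in each molecule, and more may exist.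

Set the axes side by side, C4-N5 against C10-N7. Molecule A has the higher barrier, 6.1 kcal/mol above that of molecule B. Each figure belongs to its own drawing, with its own acyl group and its own nitrogen ring. These are different molecules, so a gap in barrier need not come from the axis alone.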